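Let us start with what stands on the board: `NC(=O)[CH2:6]/[CH:3]=[CH:9]\[CH:8]=[CH:2]/[CH:1]=[CH2:4]`. The amide group sits on C6, and C6 also carries H6. Next to C6 stands C3, where a chain of three double bonds begins: C3-C9, C8-C2 and C1-C4. The chain ends in a methylene end, C4.

On the other side of the arrow we have `NC(=O)/[CH:6]=[CH:3]/[CH:9]=[CH:8]\[CH:2]=[CH:1]/[CH3:4]`. The former H6 stands on C4, which is a methyl end, and the amide group sits directly on a double bond. One bond forms, H6-C4, and one breaks, H6-C6. C6-C3, C9-C8 and C2-C1 each rise to a double bond, while C3-C9, C8-C2 and C1-C4 each drop to a single bond. The transition state in the calculation has the amide carbonyl group s-cis to the forming C6-C3 double bond.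

We take the saddle point and the minima on both sides as optimised at B3LYP-D3(BJ)/def2-SVP in the gas phase. Every other level on our list is a single point on those structures. How far does each of those levels stand from the geometry's own level? How high is the barrier at each? And what becomes of the reaction energy?

For all that comes, energies are given in electronic energy at B3LYP-D3(BJ)/def2-SVP in the gas phase, unless something else is named, and a barrier is counted from the reactant at its lowest located minimum.

We write the shifts down one level at a time. Going from B3LYP-D3(BJ)/def2-SVP to B3LYP/6-31G(d)//B3LYP-D3(BJ)/def2-SVP, in electronic energy in the gas phase, raises the barrier, counted from the reactant at its lowest located minimum, by 3.1 kcal/mol. Then, going from B3LYP-D3(BJ)/def2-SVP to B3LYP-D3(BJ)/6-31G(d)//B3LYP-D3(BJ)/def2-SVP, in electronic energy in the gas phase, raises the barrier, counted from the reactant at its lowest located minimum, by 1.1 kcal/mol. Another functional comes next, and going from B3LYP-D3(BJ)/def2-SVP to PBE0-D3(BJ)/def2-SVP//B3LYP-D3(BJ)/def2-SVP, in electronic energy in the gas phase, lowers the barrier, counted from the reactant at its lowest located minimum, by 1.7 kcal/mol. Another name again on the board, and going from B3LYP-D3(BJ)/def2-SVP to ωB97X-D/def2-SVP//B3LYP-D3(BJ)/def2-SVP, in electronic energy in the gas phase, raises the barrier, counted from the reactant at its lowest located minimum, by 2.2 kcal/mol. For the final level on our list, going from B3LYP-D3(BJ)/def2-SVP to ωB97X-D/def2-TZVP//B3LYP-D3(BJ)/def2-SVP, in electronic energy in the gas phase, raises the barrier, counted from the reactant at its lowest located minimum, by 4.9 kcal/mol.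

Now the barrier heights in that same order, headed by the geometry's own level: keeping the structures of the saddle point and of the minima on both sides as B3LYP-D3(BJ)/def2-SVP gave them, the barrier in electronic energy above the reactant at its lowest located minimum in the gas phase is 18.9 kcal/mol at B3LYP-D3(BJ)/def2-SVP, 21.9 kcal/mol at B3LYP/6-31G(d), 19.9 kcal/mol at B3LYP-D3(BJ)/6-31G(d), 17.2 kcal/mol at PBE0-D3(BJ)/def2-SVP, 21.0 kcal/mol at ωB97X-D/def2-SVP and 23.8 kcal/mol at ωB97X-D/def2-TZVP.

What about the two ends of the step? For the step as a whole, the calculation finds a reaction energy in electronic energy between the separate, relaxed molecules of the two sides at B3LYP-D3(BJ)/def2-SVP in the gas phase that comes to -5.1 kcal/mol. Beside it we write a reaction energy in electronic energy between the separate, relaxed molecules of the two sides at B3LYP/6-31G(d)//B3LYP-D3(BJ)/def2-SVP in the gas phase that comes to -6.8 kcal/mol. Under that comes a reaction energy in electronic energy between the separate, relaxed molecules of the two sides at B3LYP-D3(BJ)/6-31G(d)//B3LYP-D3(BJ)/def2-SVP in the gas phase that comes to -5.5 kcal/mol. The next line carries a reaction energy in electronic energy between the separate, relaxed molecules of the two sides at PBE0-D3(BJ)/def2-SVP//B3LYP-D3(BJ)/def2-SVP in the gas phase that comes to -4.9 kcal/mol. Then stands a reaction energy in electronic energy between the separate, relaxed molecules of the two sides at ωB97X-D/def2-SVP//B3LYP-D3(BJ)/def2-SVP in the gas phase that comes to -4.2 kcal/mol. The final line carries a reaction energy in electronic energy between the separate, relaxed molecules of the two sides at ωB97X-D/def2-TZVP//B3LYP-D3(BJ)/def2-SVP in the gas phase that comes to -3.5 kcal/mol.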